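`CO[C:2]1=[CH:7][CH:5]=[CH:8][C@@H:4]1[SiH3:6]>>CO[C@@:2]1([SiH3:6])[CH:7]=[CH:5][CH:8]=[CH:4]1`

`Clc1cccc([C:2]2=[CH:7][CH:5]=[CH:8][C@H:4]2[SiH3:6])c1>>Clc1cccc([C@@:2]2([SiH3:6])[CH:4]=[CH:8][CH:5]=[CH:7]2)c1`

As drawn, from left to right, either reaction is a [1,5]-sigmatropic shift of a silyl group around a cyclopentadiene ring.

Both the methoxy member and the 3-chlorophenyl member contain a five-membered carbon ring and a silyl group. In each reactant the silyl group stands on C4, the one saturated ring carbon, which also bears a hydrogen. C4 is bonded to C2 and to C8, and the ring double bonds are C2-C7 and C5-C8. In both reactions the new bond Si6-C2 forms and Si6-C4 breaks, which carries the silicon from C4 to the neighbouring C2. In the ring, C2-C7 drops to a single bond and C5-C8 drops to a single bond; C4-C8 rises to a double bond and C7-C5 rises to a double bond. The two members differ in the group on C2, an atom that gains a bond to silicon. In the methoxy member that group is joined to C2 through its oxygen; in the 3-chlorophenyl member it is joined through a carbon of a benzene ring, with chlorine meta to that carbon. Each product is a cyclopentadiene in which C2 is the saturated ring carbon and bears both the silyl group and the varied group, while C4 keeps its hydrogen as a doubly bonded ring carbon.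

Two barriers that lie 1.0 kcal/mol or less apart count as too close to call; both levels use one set of geometries, optimised at B3LYP-D3(BJ)/def2-SVP; the two barriers have the same kind of zero: the reactant at its lowest located minimum; electronic energy and the gas phase apply to every barrier here.

The methoxy member's barrier stands at 20.9 kcal/mol and the 3-chlorophenyl member's at 17.2 kcal/mol at B3LYP-D3(BJ)/def2-SVP: the two lie 3.7 kcal/mol apart, and the 3-chlorophenyl member has the lower barrier.

At B3LYP-D3(BJ)/def2-TZVP the barrier is 20.3 kcal/mol for the methoxy member and 16.7 kcal/mol for the 3-chlorophenyl member: the 3-chlorophenyl member has the lower barrier, by 3.6 kcal/mol.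

Between B3LYP-D3(BJ)/def2-SVP and B3LYP-D3(BJ)/def2-TZVP the two barriers move by -0.6 kcal/mol (the methoxy member) and -0.5 kcal/mol (the 3-chlorophenyl member); taken as the 3-chlorophenyl member's barrier less the methoxy member's, the gap is -3.7 kcal/mol at B3LYP-D3(BJ)/def2-SVP and -3.6 kcal/mol at B3LYP-D3(BJ)/def2-TZVP, a move of 0.1 kcal/mol.

Taking the counted pairs of the class together, 132 pairs of 107 reactions, a single barrier moves by a median of 0.4 kcal/mol, the gap of a pair by a median of 0.3 kcal/mol, signs left aside; eight of ten gaps stay within 0.6 kcal/mol; the order that is called at B3LYP-D3(BJ)/def2-SVP, in 98 pairs, stands at B3LYP-D3(BJ)/def2-TZVP in 93, is turned round in none and is too close to call in 5; the count takes in this pair too.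

With a further pair of the class in view, what the gap is at B3LYP-D3(BJ)/def2-SVP serves as the estimate at B3LYP-D3(BJ)/def2-TZVP, and eight of ten stay within 0.6 kcal/mol of that; a barrier by itself moves by 0.4 kcal/mol in the median, more than a gap (0.3 kcal/mol) but less than twice as far; these numbers are on the change of level alone, not on how true either level is.

For this pair the gap's move is 0.1 kcal/mol: within the 0.6 kcal/mol that covers eight cases of ten; and the order stands: the lower barrier is the 3-chlorophenyl member's at B3LYP-D3(BJ)/def2-SVP and at B3LYP-D3(BJ)/def2-TZVP.

How often such an estimate holds was counted on some computed cases of the class; for further cases it may hold less often.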